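From `C[S@:5](=[O:7])[CH2:9][CH2:2]C(F)(F)C(F)(F)F>>C[S:5][OH:7].FC(F)(F)C(F)(F)[CH:2]=[CH2:9]` the bonds to be made and broken can be named by their labels: H2-O7 forms, while H2-C2 and C9-S5 break. The step drawn here, read from left to right, is a sulfoxide syn elimination.

The reactant, `C[S@:5](=[O:7])[CH2:9][CH2:2]C(F)(F)C(F)(F)F`, is one open-chain molecule. Its sulfur atom S5 carries three groups as drawn: a methyl group, the oxygen atom O7 through a double bond, and the methylene carbon C9. The drawing marks S5 as a stereocentre. C9 is joined to S5 on one side and to C2 on the other, and it bears two hydrogens, neither of them labelled. C2 is a second methylene carbon. One of its hydrogens is the named H2; the other has no label and keeps its bond to C2. The remaining substituent on C2 is a pentafluoroethyl group, drawn unchanged on both sides of the arrow, and the methyl group on S5 is likewise unchanged. The named atoms stand in the sequence O7, S5, C9, C2, H2, and the new bond H2-O7 joins the two ends of that sequence.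

Two molecules stand on the right of the arrow. In `C[S:5][OH:7]`, S5 now bears the methyl group and a single bond to O7, with no stereo mark on the sulfur, and O7 bears the former H2. In `[CH2:9]=[CH:2]C(F)(F)C(F)(F)F`, C2-C9 rises to a double bond: C9 is now a terminal methylene end, and C2 bears one hydrogen and the pentafluoroethyl group. The equation itself is silent on the sequence of these bond changes.

In this class one molecule passes through the saddle point; level, geometries and harmonic frequencies: B3LYP-D3(BJ)/def2-SVP; an ideal gas, 298.15 K, 1 atm; barriers count from the reactant at its lowest located minimum. From electronic to Gibbs free energy a barrier adds three changes: zero-point energy, thermal enthalpy, and entropy times minus the temperature. The barrier goes from 21.8 kcal/mol in electronic energy to 18.1 kcal/mol in free energy: by -3.7 kcal/mol. Four in five of 66 counted reactions of the class show a correction from -4.8 kcal/mol to -3.1 kcal/mol, median -4.0 kcal/mol; here it lies inside that range. What to try on a further reaction of the class: take off 4.0 kcal/mol, allow a margin of 0.9 kcal/mol; at least four cases in five stayed inside that. Here: 17.8 kcal/mol with the median correction, 18.1 kcal/mol by the calculation: 0.3 kcal/mol apart, inside the margin.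

How often such an estimate holds was counted on some computed cases of the class; for further cases it may hold less often.

The def2-SVP basis is too small for the bonds of oxidised sulfur. B3LYP-D3(BJ)/def2-SVP puts this step's electronic barrier too low: on the same geometries ωB97M-V/def2-TZVP gives 32.7 kcal/mol.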